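`C[N-:5][N+:4]#[C:6]C(F)(F)F.CC[C:8](C)=[CH2:1]`

Let us start with the bonds. C6-C8 forms and N5-C1 forms, and that is all the bond making there is. We draw the two partners side by side: `C[N-:5][N+:4]#[C:6]C(F)(F)F` and `CC[C:8](C)=[CH2:1]`. C6 carries the trifluoromethyl group, N5 carries a methyl group and the formal negative charge, and N4 between them carries the formal positive charge. On the alkene, C8 bears a methyl and an ethyl group, while C1 is the methylene end. Along the way C6-N4 drops to a double bond and C8-C1 drops to a single bond. The reacting atoms close a ring of five at the transition state, and what comes out is `CC[C@:8]1(C)[C:6](C(F)(F)F)=[N:4][N:5](C)[CH2:1]1`.

Now we ask the plain question: how high is the barrier? And right behind it a second one: how high in which kind of energy? Before we write anything on the board we fix our convention: barriers are counted from the separated molecules; unless something else is named they are given in electronic energy, in the gas phase, at ωB97M-V/def2-TZVP//B3LYP-D3(BJ)/def2-SVP.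

For this saddle point the calculation finds a 9.2 kcal/mol barrier in electronic energy above the separated molecules at ωB97M-V/def2-TZVP//B3LYP-D3(BJ)/def2-SVP in the gas phase. That is the bare number, and we walk on from it one kind of energy at a time.

What does the zero-point energy do? Here going from electronic energy to electronic energy with zero-point energy at B3LYP-D3(BJ)/def2-SVP in the gas phase moves the barrier, counted from the separated molecules, by 0.9 kcal/mol, which counts as about the same. Next we turn to the thermal terms, where going from electronic energy to enthalpy at B3LYP-D3(BJ)/def2-SVP in the gas phase moves the barrier, counted from the separated molecules, by 0.5 kcal/mol, which counts as about the same.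

Then comes the free energy, and on this move going from electronic energy to free energy (harmonic, 1 atm) at B3LYP-D3(BJ)/def2-SVP in the gas phase raises the barrier, counted from the separated molecules, by 15.0 kcal/mol. With that kind of energy we write a 24.2 kcal/mol barrier in free energy (harmonic, 1 atm) above the separated molecules at ωB97M-V/def2-TZVP//B3LYP-D3(BJ)/def2-SVP in the gas phase.

Does the handling of the soft vibrations matter for this saddle point? The computed answer is a 24.2 kcal/mol barrier in free energy (low modes after Grimme, 1 atm) above the separated molecules at ωB97M-V/def2-TZVP//B3LYP-D3(BJ)/def2-SVP in the gas phase.

One choice is left, the standard state. The standard state of a free energy for dissolved species refers every species to unit molar concentration and not to the pressure of an ideal gas. In that state the same saddle point has a 22.3 kcal/mol barrier in free energy (harmonic, 1 M) above the separated molecules at ωB97M-V/def2-TZVP//B3LYP-D3(BJ)/def2-SVP in the gas phase.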